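`C[N:7]([N:2]=[O:5])[CH:4]=O`

Two bonds have to change as drawn: C4-N2 forms and N7-C4 breaks. In the reactant `C[N:7]([N:2]=[O:5])[CH:4]=O` the amide nitrogen N7 carries three groups, namely a methyl group, the formyl carbon C4 and the nitroso nitrogen N2, which is doubly bonded to O5. In the product `C/[N:7]=[N+:2](\[O-:5])[CH:4]=O` the formyl group stands on N2. N7 keeps its methyl group and is now doubly bonded to N2, while N2 bears a formal positive charge and O5, now singly bonded to N2, a formal negative charge. The whole step, `C[N:7]([N:2]=[O:5])[CH:4]=O>>C/[N:7]=[N+:2](\[O-:5])[CH:4]=O`, is thus the shift of a formyl group from one nitrogen to its neighbour. C4 has to be in contact with both N7 and N2 on the way, and at the saddle point the reacting atoms C4, N7 and N2 form a ring of three atoms.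

The saddle point and the minima on both sides of it were optimised at one level, and every other level enters as a single point on those geometries. How high is the climb to this three-membered arrangement, and what separates the two minima? Regarding convention, what follows is electronic energy at B3LYP-D3(BJ)/def2-SVP in the gas phase wherever nothing else is named, with each barrier counted from the minimum at the reactant end of the path. For the climb the calculation gives a barrier in electronic energy above the minimum at the reactant end of the path at B3LYP-D3(BJ)/def2-SVP in the gas phase that comes to 51.0 kcal/mol. Between the ends of the path it gives a reaction energy of 20.8 kcal/mol in electronic energy between the minima at the two ends of the path at B3LYP-D3(BJ)/def2-SVP in the gas phase.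

How do these two numbers move when the level changes while the geometries stay? The levels are taken in turn, beginning with the one whose name stands closest to that of the optimisation. There the calculation gives a barrier in electronic energy above the minimum at the reactant end of the path at B3LYP/def2-SVP//B3LYP-D3(BJ)/def2-SVP in the gas phase that comes to 50.3 kcal/mol, alongside a reaction energy of 20.3 kcal/mol in electronic energy between the minima at the two ends of the path at B3LYP/def2-SVP//B3LYP-D3(BJ)/def2-SVP in the gas phase. Against the level of the geometries, going from B3LYP-D3(BJ)/def2-SVP to B3LYP/def2-SVP//B3LYP-D3(BJ)/def2-SVP, in electronic energy in the gas phase, moves the barrier, counted from the minimum at the reactant end of the path, by 0.6 kcal/mol, which counts as about the same. Next come the two levels with the other basis set. For one of them the calculation gives a barrier in electronic energy above the minimum at the reactant end of the path at M06-2X/def2-TZVP//B3LYP-D3(BJ)/def2-SVP in the gas phase that comes to 52.7 kcal/mol, alongside a reaction energy of 21.5 kcal/mol in electronic energy between the minima at the two ends of the path at M06-2X/def2-TZVP//B3LYP-D3(BJ)/def2-SVP in the gas phase. As a shift, going from B3LYP-D3(BJ)/def2-SVP to M06-2X/def2-TZVP//B3LYP-D3(BJ)/def2-SVP, in electronic energy in the gas phase, raises the barrier, counted from the minimum at the reactant end of the path, by 1.7 kcal/mol. For the remaining level the calculation gives a barrier in electronic energy above the minimum at the reactant end of the path at ωB97M-V/def2-TZVP//B3LYP-D3(BJ)/def2-SVP in the gas phase that comes to 52.2 kcal/mol, alongside a reaction energy of 21.3 kcal/mol in electronic energy between the minima at the two ends of the path at ωB97M-V/def2-TZVP//B3LYP-D3(BJ)/def2-SVP in the gas phase. Here going from B3LYP-D3(BJ)/def2-SVP to ωB97M-V/def2-TZVP//B3LYP-D3(BJ)/def2-SVP, in electronic energy in the gas phase, raises the barrier, counted from the minimum at the reactant end of the path, by 1.2 kcal/mol.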